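The hydrogen member: `C[C@@:2]12CC[C@@H:8]([N:5]=[N:7]1)[N:9]=[N:6]2>>C[C:2]1=[N:7][N:5]=[CH:8]CC1.[N:9]#[N:6]`

The cyanomethyl member: `C[C@:2]12C[C@@H](CC#N)[C@H:8]([N:5]=[N:7]1)[N:9]=[N:6]2>>C[C:2]1=[N:7][N:5]=[CH:8][C@H](CC#N)C1.[N:9]#[N:6]`

Taken from left to right as drawn, each of the two reactions is a retro-Diels-Alder loss of dinitrogen from the bridged adduct of an azine and an alkene or allene.

One hydrogen on a ring carbon of the hydrogen member is a cyanomethyl group in the cyanomethyl member, and nothing else in the drawings differs. On the left-hand side of each reaction stands one bridged molecule with C2 and C8 as its bridgeheads. Three bridges link those two atoms: a pair of ring carbons, the nitrogen pair N5 and N7, and the nitrogen pair N6 and N9. On the right-hand side stand two molecules: a six-membered ring with two nitrogens in it, and dinitrogen. N6 and N9 are the two atoms of the dinitrogen; C2, N7, N5 and C8 belong to the ring. In both members, C2-N6 breaks and C8-N9 breaks. N6-N9 rises to a triple bond. C2-N7 rises to a double bond, C8-N5 rises to a double bond, and N5-N7 drops to a single bond. No pair of atoms that is apart on the left-hand side is bonded on the right-hand side. The cyanomethyl group stands on none of these atoms. On the left-hand side its ring carbon is next to C8 and two bonds from C2, and on the right-hand side it has the same place, next to C8 and two bonds from C2.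

Structures are not part of the comparison: reactants and products are those optimised at B3LYP-D3(BJ)/def2-SVP for both levels; only the level changes; the reaction energies stay electronic and in the gas phase; one definition serves both members: right-hand side less left-hand side, taken between the separate, relaxed molecules of the two sides; which member has the lower, that is the more negative, reaction energy is said only for differences above 1.0 kcal/mol.

For the reaction energy at B3LYP-D3(BJ)/def2-SVP the calculation returns -32.3 kcal/mol for the hydrogen member and -33.4 kcal/mol for the cyanomethyl member; the two differ by 1.1 kcal/mol, with the cyanomethyl member the lower.

The hydrogen member has a reaction energy of -35.4 kcal/mol at ωB97M-V/def2-TZVP, the cyanomethyl member one of -36.5 kcal/mol: the cyanomethyl member is lower in reaction energy by 1.1 kcal/mol.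

The difference, the cyanomethyl member's reaction energy less the hydrogen member's, is what a formal exchange would cost or give: the cyanomethyl member's reaction forwards together with the hydrogen member's backwards.

On going from B3LYP-D3(BJ)/def2-SVP to ωB97M-V/def2-TZVP the reaction energy of the hydrogen member shifts by -3.1 kcal/mol, the one of the cyanomethyl member by -3.1 kcal/mol: the difference stays at -1.1 kcal/mol, the same to the tenth.

For this class the count runs over 416 pairs, which draw on 385 reactions: 0.2 kcal/mol is the median size of a difference's change, 3.1 kcal/mol that of a reaction energy's shift; in eight pairs out of ten the change is 0.5 kcal/mol or less; a lower member can be named at B3LYP-D3(BJ)/def2-SVP in 191 pairs: at ωB97M-V/def2-TZVP the same member is lower in 168, the other in none, and the call is too close in 23; this pair was itself counted for the class.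

Given a further pair from this class, take the difference as it stands at B3LYP-D3(BJ)/def2-SVP and use that value at ωB97M-V/def2-TZVP: eight pairs out of ten stay within 0.5 kcal/mol; the lower member stays the lower in 168 of 191 pairs that can be ranked; single reaction energies are shifted at least twice as much, 3.1 kcal/mol against 0.2 kcal/mol in the median; agreement between the two settings is counted; the accuracy of either level is a separate matter.

In this pair the difference is the same to the tenth at both settings, within the rule's 0.5 kcal/mol; the cyanomethyl member stays the lower member, at B3LYP-D3(BJ)/def2-SVP and at ωB97M-V/def2-TZVP.

How often such an estimate holds was counted on some computed cases of the class; for further cases it may hold less often.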